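Given `C1CC([NH2+:7][BH3-:3])C1.C[N:6]=[CH2:8]>>C1CC([NH:7][BH2:3])C1.C[NH:6][CH3:8]`, how high is the barrier, and what does the transition state look like?

Let us take this slowly, in the order a person with only the drawing would. The forecaster pictured one cyclic arrangement through B3, H3, C8, N6, H7 and N7.

Now look with care at what is drawn, because everything else rests on it. As drawn, from left to right, this step is a transfer of two hydrogens from an amine borane to an imine. Partner A is `[BH3-:3][NH2+:7]C1CCC1`, which bears H3, B3, H7 and N7, and partner B is `[CH2:8]=[N:6]C`, which bears N6 and C8. In partner A, N7 carries H7, a second hydrogen, B3 and a carbon of a four-membered ring, and B3 carries H3 and two further hydrogens. The drawing puts a plus charge on N7 and a minus charge on B3. In partner B, N6 carries a methyl group and is double-bonded to C8, a methylene end. On going to the products, H7-N6 and H3-C8 form, H7-N7 and B3-H3 break, and C8-N6 drops to a single bond.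

Here is how the forecaster went on from those structures. The forecaster judged the boron-hydrogen bond the weaker of the two donor bonds, and mistook it for the more polarized one, which in an amine borane is the nitrogen-hydrogen bond. It reasoned that H3 would move to the electrophilic imine carbon as a hydride and would lead the way. The forecaster inferred that H7 would lag, because N6 would become more basic only as C8 took on the hydride. At the transition state H7 should still be essentially bound to N7, with only a long, developing contact to N6. The forecaster expected H7-N7 slightly stretched and H7-N6 long. It thought hydride transfer to a simple imine carbon would be easy. The forecaster reasoned from that ease to its figure for the barrier above the complex of the two partners. The forecaster concluded that the transition state would be central overall, with the hydride in mid-transfer and the proton transfer scarcely started.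

Now we can turn to the calculation, and to your first question. What follows is electronic energy at ωB97M-V/def2-TZVP on geometries from B3LYP-D3(BJ)/def2-SVP in the gas phase, with each barrier counted from the complex of the two partners, wherever nothing else is named. How high is the climb? The calculation gives a barrier of 23.8 kcal/mol at ωB97M-V/def2-TZVP//B3LYP-D3(BJ)/def2-SVP in the gas phase, in electronic energy, above the complex of the two partners. The blind forecast of 18.0 kcal/mol for the barrier in electronic energy above the complex of the two partners at ωB97M-V/def2-TZVP//B3LYP-D3(BJ)/def2-SVP in the gas phase proved 5.8 kcal/mol too low. For the step as a whole, the computed figure is a -22.5 kcal/mol reaction energy at ωB97M-V/def2-TZVP//B3LYP-D3(BJ)/def2-SVP in the gas phase, in electronic energy, between the minima at the two ends of the path. On the way between those two ends, the path runs in one stage.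

Before we follow the atoms, it helps to look at each partner in turn. Their orbitals come out as the HOMO of partner A at -7.3 eV at B3LYP-D3(BJ)/def2-SVP and the LUMO of partner A at 0.6 eV at B3LYP-D3(BJ)/def2-SVP. For the other molecule, the figures are the HOMO of partner B at -6.9 eV at B3LYP-D3(BJ)/def2-SVP and the LUMO of partner B at -0.3 eV at B3LYP-D3(BJ)/def2-SVP. Across the pair, the gap from the HOMO of partner B to the LUMO of partner A at B3LYP-D3(BJ)/def2-SVP, 7.5 eV, is larger than the gap from the HOMO of partner A to the LUMO of partner B at B3LYP-D3(BJ)/def2-SVP, 7.0 eV.

Your second question concerns the shape of the transition state, so let us follow each hydrogen in turn. H7 starts out with H7-N7 at 1.04 Å at the reactant end of the path, and next comes H7-N7 at 1.24 Å at the transition state. The forecast of 1.10 Å for H7-N7 proved 0.14 Å too short. Read from the product side, the path has H7-N6 at 1.02 Å at the product end of the path and then H7-N6 at 1.35 Å at the transition state. The forecast of 1.65 Å for H7-N6 proved 0.30 Å too long. Now take H3, which the path carries through B3-H3 at 1.23 Å at the reactant end of the path and then B3-H3 at 1.35 Å at the transition state. At C8, the path has H3-C8 at 1.53 Å and then H3-C8 at 1.11 Å at the product end of the path.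

Lengths give one view of the structure, and bond orders give another. Bond orders are Wiberg bond orders in the IAO basis and charges are IAO charges, at B3LYP-D3(BJ)/def2-SVP. For the two forming bonds, the bond order of H7-N6 at the transition state, 0.40, is larger than that of H3-C8, 0.33. For the two breaking bonds, the bond order of H7-N7 at the transition state, 0.50, is smaller than that of B3-H3, 0.60. Among the heavy atoms, the calculation has C8-N6 with a bond order of 1.50 at the transition state and B3-N7 with a bond order of 0.92. Charge moves between the molecules as well: partner A has given up 0.08 e of charge at the transition state, and partner B has taken up 0.08 e of charge at the transition state.

Each bond can now be placed on its own scale. H7-N6 has made 37% of its change in bond order at the transition state, and H3-C8 has made 35% of its change in bond order. H7-N7 has made 37% of its change in bond order, and B3-H3 has made 38% of its change in bond order. On average the four forming and breaking bonds stand at 37% of their change in bond order, and the computed structure has a synchronicity of 0.98 at the transition state. H7-N6, H3-C8, H7-N7 and B3-H3 are about equally far along at the transition state. Along the path H7-N6 and H3-C8 change together. The forecast that the hydride would lead, with the proton transfer scarcely started, does not hold. As to the look of the transition state, the blind forecast that the transition state would be central does not hold: the transition state is early.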